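Which bond has to form in this radical, and how high is the barrier to forming it? The step as drawn is `C1(C(=C(c2ccc(cc2)F)[C@@H](O1)c1cc(O)cc(OC[CH:7]=[CH2:9])[c:5]1)O)=O>>[C@H]1(OC(C(=C1c1ccc(cc1)F)O)=O)c1cc(cc2OC[C@H:7]([CH2:9])[c:5]12)O`. The change drawn is an attack of an aryl radical on an allyl group that closes a five-membered ring.

On the left, C5 is the benzene ring carbon that carries the open valence and no substituent. One neighbour of C5 bears the oxygen of the allyl group and the other neighbour bears the lactone ring, while the hydroxyl group stands para to C5. In the allyl group, C7 is the inner carbon of the double bond and C9 is its methylene end.

Reading the two sides against each other, one bond forms, C7-C5, and no bond breaks as drawn. C9-C7 turns into a single bond. In the product, C9 carries the open valence, and C7 is a stereocentre bonded to C5, C9 and the methylene group next to the oxygen.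

How long is the forming bond at the saddle point, and what length does C9-C7 have in that structure? The optimised structure has C7-C5 at 2.31 Å in the transition structure and C9-C7 measuring 1.35 Å at the saddle. For comparison, the alkene carbons show C9-C7 measuring 1.32 Å at the path's reactant end. Across the new bond and its neighbour, the computation finds C7-C5 of length 1.52 Å at the end of the path and C9-C7 measuring 1.49 Å at the end of the path.

That leaves the energies: how high does the barrier lie, and where does the step finish? For these, gas-phase free energy (low modes treated after Grimme, 298 K, 1 atm) is meant, measured from the starting minimum. The origin of both geometries and energies is the neural network potential OrbMol v2. Closing the ring through this transition state costs a 2.7 kcal/mol barrier. The step finishes with a reaction energy of -33.2 kcal/mol, from start to end of the path. The path was traced from one initial conformer. The potential mimics ωB97M-V with def2-TZVPD.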